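One bond has to be made and one broken in `COC[C:7](=[CH2:4])[CH2:3][N+:6](C)(C)[O-:9]>>COC[C:7]([CH2:4][O:9][N:6](C)C)=[CH2:3]`. C4-O9 forms. C3-N6 breaks. As drawn, from left to right, this step is a [2,3]-Meisenheimer rearrangement of an allylic amine oxide. The amine oxide is neutral overall but carries two formal charges on neighbouring atoms: N6 is positive and O9 is negative. N6 has four partners, namely O9, C3 and two methyl groups, while O9 is bonded to N6 alone. C3 is a methylene carbon that links N6 to C7. C7 carries a methoxymethyl group and a double bond to C4, a bare methylene end. C4 stands two bonds from C3, by way of C7. In the product, C4-C7 drops to a single bond and C7-C3 rises to a double bond. C3 is now the methylene end. O9 stands between C4 and N6, and N6 has three partners, O9 and the two methyl groups. The product carries no formal charges. Nothing was optimised in a solvent model: the gas-phase geometries are kept, and the energy in such a model is computed on them as they are; barriers are told in electronic energy, at B3LYP-D3(BJ)/def2-SVP; every barrier is taken from the reactant at its lowest located minimum. This step has a barrier of 19.4 kcal/mol in a conductor-like polarizable continuum model of acetonitrile and one of 18.3 kcal/mol in the SMD (solvation model based on density) continuum model of acetonitrile: a change of -1.1 kcal/mol. Across the 43 steps counted in this class, the same change of model shifts the barrier by -1.0 kcal/mol in the median, and by -1.5 kcal/mol to -0.8 kcal/mol in eight of ten; this step belongs to those counted and lies within that span. With a further step of the class in view, its barrier in the conductor-like model of acetonitrile less 1.0 kcal/mol stands for the one in the SMD model of acetonitrile, plus or minus 0.5 kcal/mol (so far does the span reach from its median); the margin is on the shift alone, not on how true either model is. On the present step 19.4 kcal/mol less 1.0 kcal/mol comes out at 18.4 kcal/mol, and the calculation in the SMD model of acetonitrile has 18.3 kcal/mol, a distance of 0.1 kcal/mol, inside the margin; with nothing taken off the gap would be 1.1 kcal/mol. On the same geometries the more reliable ωB97M-V/def2-TZVP puts this step's gas-phase barrier 10.6 kcal/mol higher than B3LYP-D3(BJ)/def2-SVP does.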